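The forecaster could see the structures, the bonds that change, the level, the medium and what was asked. It could see no number of the calculation: no energy, no length, no charge.

The reaction as drawn is `[NH2-:8].C[N+:9](C)(C)[CH2:5]c1ccc(F)cc1>>Fc1ccc([CH2:5][NH2:8])cc1.C[N:9](C)C`.

As drawn, from left to right, this step is a bimolecular nucleophilic substitution at an onium salt by an anion.

Partner A is `[NH2-:8]`, which bears N8, and partner B is `C[N+:9](C)(C)[CH2:5]c1ccc(F)cc1`, which bears C5 and N9.

What do the drawings show? Partner A is a small anion with its negative charge on N8. Partner B is a cation: N9 bears three methyl groups and the methylene carbon C5, and C5 is joined to a benzene ring that carries a fluorine atom para to it. The bond N8-C5 forms and the bond C5-N9 breaks. The products are two neutral molecules, an amine with N8 on C5 and trimethylamine.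

How high should the barrier be? The forecaster reasoned that C5 would be an excellent substitution site. It thought that the ring would ease the partly bonded carbon at the transition state. The forecaster judged that the departing amine should be a good leaving group, since it would leave as a stable neutral molecule. The forecaster argued that partner A would need little activation, because its negative charge was poorly delocalized. The forecaster assumed that the continuum would cost the tight pair only a moderate penalty. The forecaster inferred its figure for the barrier from these points.

What should the transition state look like? The forecaster assumed that the step would be strongly downhill, since an anion and a cation would end as two neutral molecules. It reasoned that such a step with so strong a nucleophile should have an early transition state. The forecaster expected C5-N9 to be stretched only slightly beyond its normal length and N8-C5 to be still long, with C5 closer to N9 than to N8.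

What kind of path does the calculation hold? The path has a single stage.

How long are the two bonds at the saddle point? The path opens with C5-N9 measuring 1.53 Å at the reactant end of the path, and the optimised structure has C5-N9 measuring 1.93 Å at the transition state. The forecast of 1.95 Å for C5-N9 is 0.02 Å longer than the calculated value and counts as a hit.

The forming bond comes with N8-C5 measuring 1.47 Å at the product end of the path and N8-C5 measuring 2.41 Å at the transition state. The forecast of 2.25 Å for N8-C5 is 0.16 Å shorter than the calculated value. The three reacting atoms make an angle N8-C5-N9 of 166° at the transition state.

Next comes the state of the bonds. By bond order is meant the Wiberg bond order in the IAO basis, by charge the IAO charge, at B3LYP-D3(BJ)/ma-def2-SVP (with p functions on hydrogen). How far has each bond come? The saddle point has N8-C5 with a bond order of 0.30 at the transition state and C5-N9 with a bond order of 0.50. In terms of progress, N8-C5 stands at 29% of its change in bond order, and C5-N9 stands at 45% of its change in bond order. The two forming and breaking bonds have made 37% of their change in bond order on average. C5-N9 is further along than N8-C5 at the transition state. The pair of bonds gives a synchronicity of 0.78 at the transition state. The blind forecast that the transition state would be early holds: this is an early transition state.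

Where has the charge gone? Partner A has given up 0.31 e of charge at the transition state, and partner B has taken up 0.31 e of charge at the transition state. The attacking nitrogen shows -1.36 e on N8 at the reactant end of the path and -1.07 e on N8 at the transition state. The departing nitrogen shows 0.08 e on N9 at the reactant end of the path and -0.05 e on N9 at the transition state.

The energies of the step now enter. Here the level is ωB97M-V/def2-TZVP//B3LYP-D3(BJ)/ma-def2-SVP (with p functions on hydrogen) in a conductor-like polarizable continuum model of acetonitrile, energies are told in electronic energy with zero-point energy and a barrier is measured from the complex of the two partners, save where something else is named; the geometries were optimised in that medium too.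

Which pair of frontier orbitals stands closer? The gap from the HOMO of partner B to the LUMO of partner A at B3LYP-D3(BJ)/ma-def2-SVP (with p functions on hydrogen), 8.5 eV, is larger than the gap from the HOMO of partner A to the LUMO of partner B at B3LYP-D3(BJ)/ma-def2-SVP (with p functions on hydrogen), 3.4 eV.

What does the saddle point cost each partner? The electronic distortion energy of partner A at B3LYP-D3(BJ)/ma-def2-SVP (with p functions on hydrogen) in a conductor-like polarizable continuum model of acetonitrile, 0.0 kcal/mol, is smaller than that of partner B, 17.1 kcal/mol. Against this stands an electronic interaction energy of -6.7 kcal/mol between the two distorted partners at the transition state at B3LYP-D3(BJ)/ma-def2-SVP (with p functions on hydrogen) in a conductor-like polarizable continuum model of acetonitrile.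

How much energy separates the two ends of the path? The step comes with a reaction energy that comes to -46.1 kcal/mol in electronic energy with zero-point energy between the minima at the two ends of the path at ωB97M-V/def2-TZVP//B3LYP-D3(BJ)/ma-def2-SVP (with p functions on hydrogen) in a conductor-like polarizable continuum model of acetonitrile.

How high is the barrier? With the saddle point and the minima on both sides kept as optimised at B3LYP-D3(BJ)/ma-def2-SVP (with p functions on hydrogen), the barrier in electronic energy with zero-point energy above the complex of the two partners in a conductor-like polarizable continuum model of acetonitrile comes to 12.6 kcal/mol at B3LYP-D3(BJ)/ma-def2-SVP (with p functions on hydrogen), 9.5 kcal/mol at B3LYP-D3(BJ)/def2-TZVP, 16.6 kcal/mol at M06-2X/def2-TZVP, 16.2 kcal/mol at ωB97X-D/def2-TZVP and 15.6 kcal/mol at ωB97M-V/def2-TZVP. The blind forecast of 10.0 kcal/mol for the barrier in electronic energy with zero-point energy above the complex of the two partners at ωB97M-V/def2-TZVP//B3LYP-D3(BJ)/ma-def2-SVP (with p functions on hydrogen) in a conductor-like polarizable continuum model of acetonitrile lies 5.6 kcal/mol under the calculated value.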